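Take the reaction as drawn, and look at which groups sit on the reacting atoms: `[CH3:4][OH:1].COC[N:7]=[CH2:2]>>[CH2:4]=[O:1].COC[NH:7][CH3:2]`. As drawn, from left to right, this step is an uncatalysed transfer of two hydrogens from an alcohol to an imine.

What is the alcohol? It is methanol, `[CH3:4][OH:1]`: one carbon, C4, carrying three hydrogens, and one oxygen, O1, carrying one hydrogen. Let H1 name the hydrogen on O1 and H4 the one that will leave C4; the other two hydrogens on C4 need no name. Nothing but hydrogen sits on C4 besides O1.

And the imine? In `[CH2:2]=[N:7]COC` you see a double bond between C2 and N7. C2 is a methylene end, with two hydrogens and nothing else beside N7. N7 carries no hydrogen. Its other substituent is a methoxymethyl group: next to N7 stands a methylene carbon, then an ether oxygen, then a methyl group. None of the atoms in that group bears a label.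

Which bonds change? Two bonds break, H4-C4 and O1-H1. Two bonds form, H4-C2 and H1-N7. Read those labels in pairs and you can trace each hydrogen: H4 passes from carbon to carbon, from C4 to C2, while H1 passes from oxygen to nitrogen, from O1 to N7.

What about the atoms that keep their partners? C4 and O1 stay joined, and so do C2 and N7. C4-O1 rises to a double bond, and C2-N7 drops to a single bond.

What do you have at the end? One product is formaldehyde, `[CH2:4]=[O:1]`, where O1 bears no hydrogen. The other is `[CH3:2][NH:7]COC`, where C2 is now a methyl carbon and N7 now bears the former H1.

Both barriers count from the separated molecules, at B3LYP-D3(BJ)/def2-SVP in the gas phase, with geometries and harmonic frequencies of that level; in this class two molecules meet at the saddle point. Zero-point energy is what a molecule's vibrations keep at absolute zero; a barrier takes in its change from starting point to saddle point. The barrier goes from 19.0 kcal/mol in electronic energy to 17.6 kcal/mol with zero-point energy: by -1.4 kcal/mol. 76 reactions counted for the class: a median correction of -1.3 kcal/mol, four in five between -2.0 kcal/mol and -0.7 kcal/mol. Among these reactions a correction of -1.3 kcal/mol brought the electronic barrier to the one with zero-point energy, within a margin of 0.7 kcal/mol, in at least four cases in five. Here: 19.0 kcal/mol less 1.3 kcal/mol leaves 17.7 kcal/mol, against 17.6 kcal/mol computed: 0.1 kcal/mol apart, inside the margin. On the same geometries the more reliable ωB97M-V/def2-TZVP gives this step an electronic barrier of 29.6 kcal/mol.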